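`C[N-:1][N+:9]#[C:5]C(F)(F)F.COC(=O)C[C:8]#[CH:3]`

Every member of this series starts from the same dipole, `C[N-:1][N+:9]#[C:5]C(F)(F)F`, with a methyl group on N1 and a trifluoromethyl group on C5. N9 stands between them, joined to N1 and to C5. The partner is a terminal alkyne: C3 carries hydrogen, and C8 carries the group that varies. The reaction as drawn for the (methoxycarbonyl)methyl member is `C[N-:1][N+:9]#[C:5]C(F)(F)F.COC(=O)C[C:8]#[CH:3]>>COC(=O)C[c:8]1[c:5](C(F)(F)F)[n:9][n:1](C)[cH:3]1`. C5-C8 forms and N1-C3 forms in the same step, and the reacting atoms make a ring of five atoms at the transition state in all four members. The drawn product has the trifluoromethyl group on C5 and the varied group on C8, side by side on the new ring.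

The four groups fall into three kinds as drawn. In `[CH:3]#[C:8]CC(=O)OC` a methylene carbon stands between C8 and the ester group. In `[CH:3]#[C:8]C(OC)OC` and `[CH:3]#[C:8]C1OCCO1` the atom bonded to C8 is a carbon bearing two oxygens and one hydrogen. The dimethoxymethyl member has two separate methoxy groups there, and the 1,3-dioxolan-2-yl member ties both oxygens into a ring of five atoms. In `[CH:3]#[C:8]c1c(F)c(F)c(F)c(F)c1F` an aryl carbon is bonded to C8, and the five other ring carbons each carry fluorine.

The forecaster reasoned that the group on C8 would tune the electronics of the alkyne and the room left at the forming C5-C8 bond. The forecaster reasoned that the pentafluorophenyl alkyne was the only conjugated partner. The forecaster expected that the aryl ring would lower the empty orbital of the alkyne, and that the fluorines would strengthen that pull. The forecaster judged that the methylene ester would be only weakly withdrawing and would leave an alkyne close to a plain alkyl alkyne. The two groups with oxygens next to C8 were expected to pull harder through the bonds, and that pull should make C8 a less attractive site for the dipole carbon. The forecaster judged that both groups would take up more room at C8. The forecaster reasoned that the dioxolane ring would be the more compact of the two. The forecaster expected that the barriers would rise from the pentafluorophenyl member through the (methoxycarbonyl)methyl member and the 1,3-dioxolan-2-yl member to the dimethoxymethyl member.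

How high are the barriers? Here the level is ωB97M-V/def2-TZVP//B3LYP-D3(BJ)/def2-SVP in the gas phase, energies are told in electronic energy and a barrier is measured from the complex of the two partners, save where something else is named. The blind forecast that the barriers would rise in the order the pentafluorophenyl member, the (methoxycarbonyl)methyl member, the 1,3-dioxolan-2-yl member and the dimethoxymethyl member does not hold: in rising order of the barrier in electronic energy above the complex of the two partners at ωB97M-V/def2-TZVP//B3LYP-D3(BJ)/def2-SVP in the gas phase: the dimethoxymethyl member, 9.6 kcal/mol, and the 1,3-dioxolan-2-yl member, 9.9 kcal/mol, about the same; the (methoxycarbonyl)methyl member, 12.0 kcal/mol, and the pentafluorophenyl member, 12.8 kcal/mol, about the same. The series spans a range of 3.2 kcal/mol between the lowest and the highest value of the barrier in electronic energy above the complex of the two partners at ωB97M-V/def2-TZVP//B3LYP-D3(BJ)/def2-SVP in the gas phase in the series. A second span comes with a range of 3.5 kcal/mol between the lowest and the highest value of the barrier in electronic energy above the complex of the two partners at B3LYP-D3(BJ)/def2-SVP in the gas phase in the series.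

Now the reaction energies. In rising order of the reaction energy in electronic energy between the minima at the two ends of the path at ωB97M-V/def2-TZVP//B3LYP-D3(BJ)/def2-SVP in the gas phase: the 1,3-dioxolan-2-yl member, -116.8 kcal/mol; the dimethoxymethyl member, -115.6 kcal/mol; the (methoxycarbonyl)methyl member, -113.4 kcal/mol, and the pentafluorophenyl member, -112.5 kcal/mol, about the same. Does the reaction energy go along with the barrier here?

Among the four members, in every pair that differs in both, the lower barrier in electronic energy above the complex of the two partners at ωB97M-V/def2-TZVP//B3LYP-D3(BJ)/def2-SVP in the gas phase goes with the lower reaction energy between the minima at the two ends of the path.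

Next come the forming bonds at the saddle point. By bond order is meant the Wiberg bond order in the IAO basis, at B3LYP-D3(BJ)/def2-SVP. The transition state is early in all four members. C5-C8 has made 16% of its change in bond order at the transition state of the dimethoxymethyl member, and N1-C3 has made 14% of its change in bond order. At the transition state of the dimethoxymethyl member, C5-C8 and N1-C3 are about equally far along. For the pentafluorophenyl case, the two forming bonds have made 16% of their change in bond order on average at the transition state of the pentafluorophenyl member. How evenly do the two bonds change across the series? The calculation assigns a synchronicity of 0.95 at the transition state of the dimethoxymethyl member and a synchronicity of 0.96 at the transition state of the 1,3-dioxolan-2-yl member. Beside these stand a synchronicity of 0.98 at the transition state of the pentafluorophenyl member and a synchronicity of 0.98 at the transition state of the (methoxycarbonyl)methyl member.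

One distance remains to be read. The optimised structures have N1-C3 at 2.34 Å at the transition state of the pentafluorophenyl member and N1-C3 at 2.37 Å at the transition state of the (methoxycarbonyl)methyl member. Next to them come N1-C3 at 2.40 Å at the transition state of the 1,3-dioxolan-2-yl member and N1-C3 at 2.41 Å at the transition state of the dimethoxymethyl member. Does that distance go along with the barrier?

Among the four members, in every pair that differs in both, the lower barrier in electronic energy above the complex of the two partners at ωB97M-V/def2-TZVP//B3LYP-D3(BJ)/def2-SVP in the gas phase goes with the longer N1-C3 distance at the transition state; in one further pair the barrier differs though that distance does not.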